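The forecaster thought at once of a four-centre transfer of the formyl group. The reactant `N[C@@H:8]([OH:5])[O:3][CH:1]=O` carries on one carbon, C8, an amino group, the hydroxyl oxygen O5 and the ester oxygen O3, and O3 is bonded to the formyl carbon C1. The products are `N[CH:8]=[O:3]` and `O=[CH:1][OH:5]`. Read off the drawn structures, C1-O5 forms, C1-O3 breaks, C8-O5 breaks, and C8-O3 rises to a double bond. The reacting atoms C8, O5, C1 and O3 close a ring of four atoms at the transition state.

The forecaster reasoned that a ring this tight forces the orbitals to bend sharply, and that this should make the transfer costly. It reasoned that several features would ease the cost. The amino group on C8 was expected to push electron density into the emerging double bond to O3, so that the departure of O5 from C8 should be assisted. The formyl carbon was thought to be small, electrophilic and used to tetrahedral addition, so the incoming oxygen should meet little resistance. The forecaster judged that the hydroxyl hydrogen could lean toward O3 and spread charge. The forecaster concluded that the barrier should come out below that of an unassisted four-centre exchange.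

On the geometry, the forecaster pictured C1 as briefly tetrahedral, carrying two stretched partial bonds to oxygen. The forming bond to O5 was expected to be somewhat longer than the breaking bond to O3, and the two distances should be alike. The forecaster argued that stable products would pull the saddle point toward the reactant side, but that the need for two partial bonds on C1 should balance the geometry. The position guessed was therefore central.

Now to the calculation, beginning with the geometry around the formyl carbon. The ester bond starts from a C1-O3 distance of 1.35 Å at the reactant end of the path, and the optimised saddle point has a C1-O3 distance of 1.62 Å at the transition state. For this breaking bond, the forecast of 1.85 Å for C1-O3 came out 0.23 Å too long. The new bond on the same carbon ends as a C1-O5 distance of 1.33 Å at the product end of the path, and on the way there it passes through a C1-O5 distance of 1.72 Å at the transition state. The forecast of 1.95 Å for C1-O5 came out 0.23 Å too long. The third bond of the ring starts from a C8-O5 distance of 1.40 Å at the reactant end of the path and shows a C8-O5 distance of 1.84 Å at the transition state. The saddle point has a single imaginary frequency of 554i cm-1, and within that mode C8-O5 makes up 44% of the stretching of the three forming and breaking bonds in the imaginary mode.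

How far has each bond come at this point? For what follows, the bond orders are of Wiberg's kind, in the IAO basis and the charges are IAO charges, at B3LYP-D3(BJ)/def2-SVP. In these terms, C1-O5 has made 45% of its change in bond order at the transition state, and C1-O3 has made 46% of its change in bond order. At the hemiaminal carbon, C8-O5 has made 56% of its change in bond order, while its other oxygen shows a bond order of 1.18 for C8-O3. Over the ring, the three forming and breaking bonds have made 49% of their change in bond order on average. As to where the saddle point lies, the blind forecast that the transition state would be central holds: the saddle point is central. The charges give a further view of the ester oxygen, which carries a charge of -0.35 e on O3 at the reactant end of the path and a charge of -0.45 e on O3 at the transition state. According to the computed path, the path runs in one stage.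

What remains is the energy. By convention, the level is ωB97M-V/def2-TZVP//B3LYP-D3(BJ)/def2-SVP in the gas phase and the energies are given in electronic energy, unless something else is named; a barrier is counted from the minimum at the reactant end of the path. The two fragments are reached with a reaction energy in electronic energy between the minima at the two ends of the path at ωB97M-V/def2-TZVP//B3LYP-D3(BJ)/def2-SVP in the gas phase that comes to -15.5 kcal/mol. The height of the climb was evaluated with three functionals on the same geometries. One of them yields a 37.4 kcal/mol barrier in electronic energy above the minimum at the reactant end of the path at B3LYP-D3(BJ)/def2-SVP in the gas phase. A second yields a 42.1 kcal/mol barrier in electronic energy above the minimum at the reactant end of the path at M06-2X/def2-TZVP//B3LYP-D3(BJ)/def2-SVP in the gas phase. The third puts the four-membered transition state at a 39.4 kcal/mol barrier in electronic energy above the minimum at the reactant end of the path at ωB97M-V/def2-TZVP//B3LYP-D3(BJ)/def2-SVP in the gas phase. Against this value, the blind forecast of 32.0 kcal/mol for the barrier in electronic energy above the minimum at the reactant end of the path at ωB97M-V/def2-TZVP//B3LYP-D3(BJ)/def2-SVP in the gas phase came out 7.4 kcal/mol too low.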